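`Clc1ccc(/[CH:2]=[S+:1]/[O-:3])cc1.C[C:4]#[CH:6]>>C[C:4]1=[CH:6][C@H:2](c2ccc(Cl)cc2)[S:1][O:3]1`

`Clc1ccc(/[CH:2]=[S+:1]/[O-:3])cc1.Cl[C:4]#[CH:6]>>Clc1ccc([C@H:2]2[S:1][O:3][C:4](Cl)=[CH:6]2)cc1`

Each of the two reactions drawn here, read from left to right, is a 1,3-dipolar cycloaddition of a sulfine (a thiocarbonyl oxide) to an alkyne.

The methyl member and the chloro member share one partner, the sulfine `[O-:3]/[S+:1]=[CH:2]/c1ccc(Cl)cc1`. Its reacting chain runs through C2, S1 and O3: C2 carries one hydrogen and a para-chlorophenyl ring and is double-bonded to S1, which bears a formal positive charge and is joined to O3, which bears a formal negative charge. The other partner in each member is a terminal alkyne, with a triple bond between C4 and C6 and one hydrogen on C6. In both reactions two bonds form, C2-C6 and O3-C4, and no bond breaks. C2-S1 drops to a single bond, and the triple bond C6-C4 becomes a double bond. The one group changed is the substituent on C4: a methyl group in the methyl member, a chlorine atom in the chloro member. It sits directly on a reacting atom, C4, which receives the new bond to O3. Each product is a neutral five-membered ring of S1, O3, C4, C6 and C2, with the substituent on C4 and the aryl ring on C2, now a stereocentre: `CC1=C[C@H](c2ccc(Cl)cc2)SO1` and `ClC1=C[C@@H](c2ccc(Cl)cc2)SO1`.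

A gap is called only where it is larger than 1.0 kcal/mol; both members' barriers are counted from the separated molecules; no structure is optimised anew for either level: the geometries are those of B3LYP-D3(BJ)/def2-SVP; the kind of energy and the medium stay the same throughout: electronic energy, in the gas phase. At B3LYP-D3(BJ)/def2-SVP, the methyl member has a barrier of 9.6 kcal/mol and the chloro member one of 11.0 kcal/mol; between the two lies a gap of 1.4 kcal/mol, the methyl member being the lower. At B3LYP-D3(BJ)/def2-TZVP the calculation gives 16.4 kcal/mol for the methyl member and 17.2 kcal/mol for the chloro member: the two lie 0.8 kcal/mol apart, too close to call. The methyl member's barrier moves by +6.8 kcal/mol from B3LYP-D3(BJ)/def2-SVP to B3LYP-D3(BJ)/def2-TZVP, the chloro member's by +6.2 kcal/mol; taken as the chloro member's barrier less the methyl member's, the gap is +1.4 kcal/mol at B3LYP-D3(BJ)/def2-SVP and +0.8 kcal/mol at B3LYP-D3(BJ)/def2-TZVP, a move of 0.6 kcal/mol. For the 562 pairs counted in this class, which 457 reactions make up, 8.1 kcal/mol is the median size of a barrier's move and 0.6 kcal/mol that of a gap's; eight of ten gaps move by 1.0 kcal/mol or less; among the 276 pairs with a called gap at B3LYP-D3(BJ)/def2-SVP the order is the same at B3LYP-D3(BJ)/def2-TZVP for 217, the other way round for none and too close to call for 59; this pair is among those counted. As for a further pair of this class, the gap at B3LYP-D3(BJ)/def2-SVP stands for the gap at B3LYP-D3(BJ)/def2-TZVP, give or take 1.0 kcal/mol in eight cases of ten; the barriers themselves move at least twice as far: 8.1 kcal/mol in the median against 0.6 kcal/mol; what is counted is what the change of level does to a pair's gap, not the error of either level. The gap of this pair moves by 0.6 kcal/mol, which lies within the 1.0 kcal/mol that covers eight cases of ten; the methyl member has the lower barrier at B3LYP-D3(BJ)/def2-SVP; at B3LYP-D3(BJ)/def2-TZVP the two are too close to call.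

How often such an estimate holds was counted on some computed cases of the class; for further cases it may hold less often.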